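How far along its path does the saddle point of this step lie, and where does that place the step among its like? Read off the structures, `COc1cccc(/[N:5]=[C:4](\C)[N-:9][N+:1]#[C:3]C)c1>>COc1cccc(-[n:5]2[c:3](C)[n:1][n:9][c:4]2C)c1` carries one methyl group on C3, one methyl group on C4 and a meta-methoxyphenyl group on N5. The step drawn here, read from left to right, is a ring closure of an N-imidoyl nitrile imine to a 4H-1,2,4-triazole.

In the reactant the reacting atoms form an open chain that runs N5, C4, N9, N1, C3. N5 carries the aryl ring and is joined to C4 by a double bond. C4 carries a methyl group and is joined by a single bond to N9, which bears the formal negative charge. N9 is bonded to N1, which bears the formal positive charge. N1 is joined by a triple bond to C3, and C3 carries a methyl group as well. The reactant as a whole is neutral, with its two formal charges on adjacent nitrogen atoms. N1 and N9 carry no substituent, so the groups at the reacting atoms are the two methyl groups and the aryl ring. The methoxy group stands on that ring, meta to the carbon bonded to N5.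

Between the two sides of the arrow, C3-N5 forms, and it closes the ring by joining the two ends of the chain. The bond that forms thus links a carbon with a methyl group to a nitrogen with an aryl group. No bond breaks as drawn. C4-N5 drops to a single bond. N9-C4 rises to a double bond. C3-N1 is drawn triple on the left and double on the right.

The product contains a five-membered ring of two carbon and three nitrogen atoms. Its atoms run N5, C3, N1, N9, C4 around the ring. N5 is now bonded to C3, C4 and the aryl ring. C3 and C4 are the two ring neighbours of N5, and each carries its methyl group. N1 and N9 stand side by side in the ring. The two formal charges of the reactant are gone in the product. The aryl ring, its methoxy group and both methyl groups stay bonded to the same atoms on both sides of the arrow.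

How far a bond has come means the share that it has made of its change in Wiberg bond order between the path's two ends; energies are electronic, at B3LYP-D3(BJ)/def2-SVP, in the gas phase, counted from the minimum at the reactant end of the path. The step has a barrier of 4.9 kcal/mol and a reaction energy of -52.5 kcal/mol. The saddle point in numbers: C3-N5 2.48 Å (bond order 0.17). There the forming bond has come 10% of its way; in its class, 39 steps computed alike, the median is 11% and eight of ten lie between 10% and 12%: this step lies at the lower edge of that span, within a point of its end. Of these steps the half with a reaction energy of -50.8 kcal/mol or under has its saddle points at a median of 11%, the other half at 11%: within a point of each other: in this class the two halves do not part; this step is of the more downhill half. Three classes computed alike, in the order of their median reaction energies, each with that median and with the median of how far the bonds have come at its saddle points: this step's class, 39 steps: -50.8 kcal/mol, 11%; a Chapman rearrangement, 144 steps: -18.8 kcal/mol, 46%; a 1,5-electrocyclisation of a vinyldiazo compound to a 3H-pyrazole, 81 steps: -4.2 kcal/mol, 41%. On a next step of this step's class allow for one point to either side of the class's median: eight of ten or more of its steps lie within that. At the more reliable ωB97M-V/def2-TZVP the median reaction energy for this step's class would be about -59 kcal/mol in place of -50.8 kcal/mol. At ωB97M-V/def2-TZVP the median reaction energy for the 1,5-electrocyclisation of a vinyldiazo compound to a 3H-pyrazole would be about -11 kcal/mol in place of -4.2 kcal/mol.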